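Look at what sits on the reacting atoms in `[H]/N=[CH:5]/[C:7](N)=[N:8]\[NH:4]C>>[H]/N=[CH:5]/[NH:4]C.N[C:7]#[N:8]`. C5 is the imine carbon: it carries one hydrogen, a double bond to a nitrogen bearing hydrogen, and a single bond to C7. C7 bears an amino group and is doubly bonded to N8. N8 is singly bonded to N4, and N4 carries a methyl group and one hydrogen. Comparing the two sides, N4-C5 forms, while C7-C5 and N4-N8 both break. That is one new bond and two broken ones, and the molecule comes apart into `[H]/N=[CH:5]/[NH:4]C` and `[N:8]#[C:7]N`. C7-N8, drawn double on the left, is drawn triple on the right. The amino group stays on C7, the methyl group stays on N4, and the imine nitrogen stays on C5. N4 ends up on C5, so the methylamino group has moved from N8 to C5.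

The forecaster pictured N4 swinging over to C5 through a tight ring of C5, C7, N8 and N4. The forecaster reasoned that so tight a shift would be costly, with poor orbital overlap. It reasoned that N4-N8 was a weak bond and would weaken further as N4 leaned toward C5. So N4-N8 should loosen first, with N4-C5 forming alongside it. C7-C5 should snap only once the new bond to N4 was largely made. The forecaster concluded that the path would run in two phases: nitrogen transfer through the single transition state, then the loss of C7-C5. The transition state should sit near the middle of the path.

Now to the calculation. What follows is electronic energy at B3LYP-D3(BJ)/def2-SVP in the gas phase wherever nothing else is named, with each barrier counted from the minimum at the reactant end of the path. The bond orders are of Wiberg's kind, in the IAO basis and the charges are IAO charges.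

Look at N4-C5, C7-C5 and N4-N8: 2% into the stretch of the path in which the bonds change, the electronic energy at B3LYP-D3(BJ)/def2-SVP in the gas phase stands at 15.4 kcal/mol above the minimum at the reactant end of the path; N4-C5 is 2.18 Å long (bond order 0.14), C7-C5 is 1.50 Å long (0.96), N4-N8 is 1.45 Å long (0.99).

Where does the transition state lie? The transition state lies at 54% of the stretch of the path in which the bonds change. What do N4-C5, C7-C5 and N4-N8 look like there? 54% into the stretch of the path in which the bonds change, the electronic energy at B3LYP-D3(BJ)/def2-SVP in the gas phase stands at 62.5 kcal/mol above the minimum at the reactant end of the path; N4-C5 is 1.53 Å long (bond order 0.85), C7-C5 is 1.62 Å long (0.74), N4-N8 is 1.94 Å long (0.56). The blind forecast that the transition state would be central holds: judged by how far the bond changes have come at the transition state, 46% on average (under 40% early, over 60% late), the transition state is central; the per cent of the stretch says where it lies on the way, which is another measure.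

Do the bonds change together or one after the other? Along the path C7-C5 lags behind N4-C5, and along the path N4-N8 lags behind N4-C5. The guess that N4-N8 would loosen first, with N4-C5 forming alongside it, does not hold: N4-C5 leads. On the two breaking bonds, the blind forecast that N4-N8 would change before C7-C5 along the path has the numbers leaning its way: at the transition state they put N4-N8 ahead of C7-C5, though not by enough on every measure for a firm call. The forecast that the path would run in two stages does not hold: the path runs in one stage.

How high is the climb? The calculation gives a barrier of 66.6 kcal/mol in electronic energy above the minimum at the reactant end of the path at ωB97M-V/def2-TZVP//B3LYP-D3(BJ)/def2-SVP in the gas phase. Beside it stands a barrier of 62.5 kcal/mol in electronic energy above the minimum at the reactant end of the path at B3LYP-D3(BJ)/def2-SVP in the gas phase. The blind forecast of 46.0 kcal/mol for the barrier in electronic energy above the minimum at the reactant end of the path at B3LYP-D3(BJ)/def2-SVP in the gas phase was 16.5 kcal/mol too low.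

Take N4-C5 and the two breaking bonds C7-C5 and N4-N8 again: 99% into the stretch of the path in which the bonds change, the electronic energy at B3LYP-D3(BJ)/def2-SVP in the gas phase stands at 15.1 kcal/mol above the minimum at the reactant end of the path; N4-C5 is 1.38 Å long (bond order 1.14), C7-C5 is 2.34 Å long (0.05), N4-N8 is 2.42 Å long (0.01). At 99% of that stretch the path is not yet at its end: the energy there lies 38.5 kcal/mol above the minimum at the product end of the path. The whole step has a reaction energy in electronic energy between the minima at the two ends of the path at B3LYP-D3(BJ)/def2-SVP in the gas phase that comes to -23.4 kcal/mol.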